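The reactant `C[C:2]1=[N:3]N[C:1](=O)[CH:9](C)C1` is a six-membered ring. C2 carries a methyl group and is drawn with a double bond to N3. N3 is bonded to a second nitrogen, which bears a hydrogen and is bonded to the carbonyl carbon C1. C1 is bonded to C9, which carries a methyl group and a hydrogen, and a methylene group links C9 to C2.

The product `C[C:2]1([N:3]2N[C:1]2=O)C[CH:9]1C` holds two three-membered rings. C9-C2 forms, so C9, C2 and the methylene group make a ring of three carbons. C1-N3 forms, so N3, the second nitrogen and C1 make the other small ring, with the carbonyl oxygen still on C1. C9-C1 breaks. C2-N3 drops to a single bond and is the link between the two small rings. The four reacting atoms C9, C2, N3 and C1 form a ring of four at the transition state.

What would one expect from the drawings alone? The forecaster reasoned that the reactant is a comfortable ring with an amide and a hydrazone. It reasoned that the product gives this up for two small rings, one with its carbonyl pinned inside. The forecaster judged the two methyl groups to give slight help to C2 and C9. It therefore expected a very high barrier and a product lying well above the reactant. The forecaster inferred that the saddle point should look like the product. It expected the new C9-C2 bond to be close to made there, and it expected C9-C1 to be stretched further than that. The forecaster held that C9-C2 would have changed its bond order by the greater share of the two.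

Now the geometry. The calculation places C9-C2 at 1.97 Å and C1-N3 at 1.50 Å and C9-C1 at 2.12 Å at the transition state. For the new carbon-carbon bond, the forecast of 1.98 Å for C9-C2 came out 0.01 Å too long, which counts as a hit. For the old one, the forecast of 2.20 Å for C9-C1 came out 0.08 Å too long, which counts as a hit.

Lengths alone do not say how far a bond has come, and for that the bond orders are needed: bond orders are Wiberg bond orders in the IAO basis and charges are IAO charges, at B3LYP-D3(BJ)/def2-SVP on the data set's geometries. The calculation gives C9-C2 with a bond order of 0.35 at the transition state and C9-C1 with a bond order of 0.39. As shares of the whole change, C9-C2 has made 38% of its change in bond order, and C9-C1 has made 59% of its change in bond order. On the comparison of these two bonds: the blind forecast that C9-C2 would be further along than C9-C1 at the transition state has the numbers leaning against it: they put C9-C1 ahead, though not by enough on every measure for a firm call. The carbon-nitrogen bond is a clearer case: C1-N3 has made 70% of its change in bond order at the transition state, and at the transition state, C1-N3 is further along than C9-C2. The former double bond appears as C2-N3 with a bond order of 1.18 at the transition state. Averaged, the three forming and breaking bonds have made 56% of their change in bond order on average, and the saddle point is central.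

How is the charge spread over the four-membered ring? The calculation finds C9 with a charge of -0.22 e at the transition state and C1 with a charge of 0.46 e, next to N3 with a charge of -0.26 e and C2 with a charge of 0.29 e.

That leaves the energies, and a word on conventions comes with them: energies are given in electronic energy at B3LYP-D3/TZVP in the gas phase, unless something else is named, and a barrier is counted from the reactant as the data set optimised it on its own. The energies are the RGD1 data set's own, at B3LYP-D3/TZVP; the set assigned the saddle point to this reaction with a trained classifier and reports no path followed from it at a DFT level; bond orders and charges are ours, at B3LYP-D3(BJ)/def2-SVP on the data set's geometries. How high is the climb? The calculation gives a 119.1 kcal/mol barrier in electronic energy at B3LYP-D3/TZVP in the gas phase (above the reactant as the data set optimised it on its own). Against that figure, the blind forecast of 78.0 kcal/mol for the barrier in electronic energy at B3LYP-D3/TZVP in the gas phase (above the reactant as the data set optimised it on its own) came out 41.1 kcal/mol too low. How do the two sides compare? The calculation gives a reaction energy of 63.0 kcal/mol in electronic energy at B3LYP-D3/TZVP in the gas phase (between the molecules of the two sides, each as the data set optimised it on its own). For the way back from the product, the calculation gives a reverse barrier of 56.1 kcal/mol in electronic energy at B3LYP-D3/TZVP in the gas phase (above the product as the data set optimised it on its own).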